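Which bonds have to change in `CO[C:9]1=[CH:2][C@H:1](c2ccoc2)[C:5]1=O>>CO[C:9](/[CH:2]=[CH:1]\c1ccoc1)=[C:5]=O`? C5-C1 breaks and the four-membered ring opens. C5-C9 rises to a double bond, C2-C1 rises to a double bond, and C9-C2 drops to a single bond. The open chain ends in a ketene at C5.

C1 carries the group that is varied, here a 3-furyl ring. The second member is `CO[C:9]1=[CH:2][C@H:1](C[Si](C)(C)C)[C:5]1=O`, where a (trimethylsilyl)methyl group stands on C1 and everything else is as before. The change sits directly on C1, an atom that loses a bond.

What has to be known? Does swapping that group touch the barrier at all, and in which direction? Does the breaking bond have a different length at the saddle point? Do its two ends carry different charges? Does the step end at a different energy?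

The barrier comes before any of the rest, and it needs a convention: unless the sentence names something else, read every energy as electronic energy at ωB97M-V/def2-TZVP on geometries from B3LYP-D3(BJ)/def2-SVP in the gas phase and every barrier as measured from the minimum at the reactant end of the path. In the calculation, from the (trimethylsilyl)methyl member to the 3-furyl member the barrier in electronic energy above the minimum at the reactant end of the path at ωB97M-V/def2-TZVP//B3LYP-D3(BJ)/def2-SVP in the gas phase goes down by 3.8 kcal/mol, from 38.4 kcal/mol to 34.6 kcal/mol.

One number for each member tells nothing about structure, and the next place to look is each transition state. For what is read there, the bond orders are of Wiberg's kind, in the IAO basis and the charges are IAO charges, at B3LYP-D3(BJ)/def2-SVP.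

Only one bond is drawn as breaking, so the question about length goes to C5-C1. In the optimised structures, C5-C1 at the transition state of the (trimethylsilyl)methyl member, 2.22 Å, and that bond at the transition state of the 3-furyl member, 2.22 Å, are about the same. And where does each saddle point stand along the path? Here the transition state is late in both members.

Now the two ends of the breaking bond, taken separately. At the carbon that keeps its oxygen, the charge on C5 at the transition state of the (trimethylsilyl)methyl member, 0.30 e, is more negative than that at the transition state of the 3-furyl member, 0.33 e. At the carbon that bears the varied group, the saddle points show C1 with a charge of -0.16 e at the transition state of the (trimethylsilyl)methyl member and C1 with a charge of -0.18 e at the transition state of the 3-furyl member.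

What about the far end of the step, where the ketene stands? For the two open chains, the reaction energy in electronic energy between the minima at the two ends of the path at ωB97M-V/def2-TZVP//B3LYP-D3(BJ)/def2-SVP in the gas phase for the (trimethylsilyl)methyl member, 12.3 kcal/mol, and that for the 3-furyl member, 13.1 kcal/mol, are about the same.

One check remains for a sceptic: how far does the gap between the barriers hang on the method? The method used for the geometries gives a 29.7 kcal/mol barrier in electronic energy above the minimum at the reactant end of the path at B3LYP-D3(BJ)/def2-SVP in the gas phase for the 3-furyl member. Beside it stands a 34.5 kcal/mol barrier in electronic energy above the minimum at the reactant end of the path at B3LYP-D3(BJ)/def2-SVP in the gas phase for the (trimethylsilyl)methyl member.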